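How high is the barrier in `O=[N+]([O-])/[CH:7]=[CH:6]/[CH:3]=[CH:8]\[CH:2]=[C:5]=O>>O=[N+]([O-])[C@H:7]1[C:5](=O)[CH:2]=[CH:8][CH:3]=[CH:6]1`, and how far does that number depend on the level of theory?

One bond has to be made, C5-C7, and no bond breaks outright. Read the chain from its two ends: C5 carries the oxygen and is joined to C2, while C7 at the far end carries the nitro group. A bond between these two atoms ties the chain into a ring, and the product as drawn has a six-membered ring of C5, C2, C8, C3, C6 and C7. The remaining changes run around that ring. C5-C2, C8-C3 and C6-C7 each drop to a single bond. C2-C8 and C3-C6 each rise to a double bond.

As drawn, from left to right, this step is a six-electron ring closure of a dienylketene to a cyclohexa-2,4-dienone.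

To put an energy on this step, we need its saddle point. The saddle point and the minima on both sides were optimised at B3LYP-D3(BJ)/def2-SVP in gas phase, and every other level is a single point on those geometries. That leaves some open questions. How high is the barrier at the geometry's own level? What does each other level give for this saddle point? What does each give for the reaction energy? And how large is each shift against the geometry's own level?

What follows is electronic energy at B3LYP-D3(BJ)/def2-SVP in the gas phase wherever nothing else is named, with each barrier counted from the minimum at the reactant end of the path. For this step, the calculation finds a barrier in electronic energy above the minimum at the reactant end of the path at B3LYP-D3(BJ)/def2-SVP in the gas phase that comes to 6.9 kcal/mol.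

Now the other levels, one at a time. The first single point swaps the basis set, and it returns a barrier in electronic energy above the minimum at the reactant end of the path at B3LYP-D3(BJ)/6-31G(d)//B3LYP-D3(BJ)/def2-SVP in the gas phase that comes to 6.2 kcal/mol. The next brings in another functional and another basis set, and there this step has a barrier in electronic energy above the minimum at the reactant end of the path at PBE0-D3(BJ)/def2-TZVP//B3LYP-D3(BJ)/def2-SVP in the gas phase that comes to 6.8 kcal/mol. A further single point comes with a barrier in electronic energy above the minimum at the reactant end of the path at M06-2X/6-311+G(d,p)//B3LYP-D3(BJ)/def2-SVP in the gas phase that comes to 9.3 kcal/mol. Of the remaining two levels, one carries a barrier in electronic energy above the minimum at the reactant end of the path at ωB97X-D/def2-TZVP//B3LYP-D3(BJ)/def2-SVP in the gas phase that comes to 10.3 kcal/mol. The other carries a barrier in electronic energy above the minimum at the reactant end of the path at ωB97M-V/def2-TZVP//B3LYP-D3(BJ)/def2-SVP in the gas phase that comes to 9.5 kcal/mol.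

Next, the far end of the path, where the open chain has become the ring. The geometry's own level gives a -20.2 kcal/mol reaction energy in electronic energy between the minima at the two ends of the path at B3LYP-D3(BJ)/def2-SVP in the gas phase. In the same order of levels, the first single point returns a -20.9 kcal/mol reaction energy in electronic energy between the minima at the two ends of the path at B3LYP-D3(BJ)/6-31G(d)//B3LYP-D3(BJ)/def2-SVP in the gas phase. The second has a -21.6 kcal/mol reaction energy in electronic energy between the minima at the two ends of the path at PBE0-D3(BJ)/def2-TZVP//B3LYP-D3(BJ)/def2-SVP in the gas phase. The third has a -21.4 kcal/mol reaction energy in electronic energy between the minima at the two ends of the path at M06-2X/6-311+G(d,p)//B3LYP-D3(BJ)/def2-SVP in the gas phase. The fourth comes with a -20.9 kcal/mol reaction energy in electronic energy between the minima at the two ends of the path at ωB97X-D/def2-TZVP//B3LYP-D3(BJ)/def2-SVP in the gas phase. The fifth comes with a -22.7 kcal/mol reaction energy in electronic energy between the minima at the two ends of the path at ωB97M-V/def2-TZVP//B3LYP-D3(BJ)/def2-SVP in the gas phase.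

That leaves your second question, the shifts, taken in the same order once more. To begin with the swap of basis set, in electronic energy in the gas phase, the change from B3LYP-D3(BJ)/def2-SVP to B3LYP-D3(BJ)/6-31G(d)//B3LYP-D3(BJ)/def2-SVP moves the barrier, counted from the minimum at the reactant end of the path, by 0.6 kcal/mol, which counts as about the same. For the second single point, in electronic energy in the gas phase, the change from B3LYP-D3(BJ)/def2-SVP to PBE0-D3(BJ)/def2-TZVP//B3LYP-D3(BJ)/def2-SVP moves the barrier, counted from the minimum at the reactant end of the path, by 0.1 kcal/mol, which counts as about the same. For the third, in electronic energy in the gas phase, the change from B3LYP-D3(BJ)/def2-SVP to M06-2X/6-311+G(d,p)//B3LYP-D3(BJ)/def2-SVP raises the barrier, counted from the minimum at the reactant end of the path, by 2.5 kcal/mol. For the fourth, in electronic energy in the gas phase, the change from B3LYP-D3(BJ)/def2-SVP to ωB97X-D/def2-TZVP//B3LYP-D3(BJ)/def2-SVP raises the barrier, counted from the minimum at the reactant end of the path, by 3.4 kcal/mol. And for the fifth, in electronic energy in the gas phase, the change from B3LYP-D3(BJ)/def2-SVP to ωB97M-V/def2-TZVP//B3LYP-D3(BJ)/def2-SVP raises the barrier, counted from the minimum at the reactant end of the path, by 2.7 kcal/mol.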